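In `[N:6]1(C[C@H](N(c2cccc(O)c2)C[C@@H]1C)C)CCCc1ccccc1.[CH3:4][Br:3]>>C[C@@H]1C[N@@+:6](CCCc2ccccc2)([CH3:4])[C@@H](C)CN1c1cccc(O)c1.[Br-:3]`, N6 of the substrate carries three carbon groups: a ring methylene, a ring methine bearing a methyl group, and an open chain of three methylene units ending in a phenyl ring. A six-membered ring holds both nitrogen atoms of the substrate. The other ring nitrogen carries a phenyl ring with a hydroxyl group, and the ring carbon beside that nitrogen bears the other methyl group. Neither the hydroxyl group nor that nitrogen is bonded to N6 or C4. In the bromomethane, C4 carries three hydrogen atoms and Br3. The N6-C4 bond forms and the C4-Br3 bond breaks. In the products, N6 bears a positive charge and four different carbon groups, and is drawn as a stereocentre, while Br3 is a bromide ion. In kind, the step is a displacement of halide from an alkyl halide by a tertiary amine.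

How do N6, C4 and Br3 line up at the transition state? How long are the two changing bonds in that structure, and what bond orders do they have? Which partner gives up charge? How high does the barrier lie?

The bromomethane has C4-Br3 measuring 1.95 Å at the path's start. The saddle point has N6-C4 of length 1.97 Å and C4-Br3 at 2.50 Å at the transition state, with an angle N6-C4-Br3 of 175° at the saddle. The product has N6-C4 of length 1.50 Å at the path's product end. On bonding and charge, charges and Wiberg bond orders are from GFN2-xTB. The saddle point carries a bond order of 0.39 for N6-C4 at the saddle point and a bond order of 0.54 for C4-Br3. Which partner supplies the electrons for the new bond to C4? The substrate has given up charge at the saddle point, and the bromomethane has taken up charge at the saddle point. What remains is the height of the climb to this saddle point. The origin of both geometries and energies is the neural network potential OrbMol v2. For the energy, the zero is the separated molecules, in gas-phase free energy (298 K and 1 atm, low modes after Grimme), save where noted. This step has a barrier that comes to 36.0 kcal/mol. One starting conformer underlies the barrier. The potential approximates ωB97M-V in def2-TZVPD.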